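Which bonds change in this reaction of an alcohol with an imine, and what does its barrier come to?

The reaction as drawn is `[CH3:6][OH:5].C1CC1[N:2]=[CH2:7]>>[CH2:6]=[O:5].C1CC1[NH:2][CH3:7]`. The alcohol `[CH3:6][OH:5]` is methanol: its carbon C6 carries the hydroxyl group and three hydrogens, one of them named H6, and its oxygen O5 carries H5. The imine `[CH2:7]=[N:2]C1CC1` has a double bond between N2 and C7. C7 is a methylene end with two hydrogens, and N2 carries a cyclopropyl group, a ring of three carbons, joined through one ring carbon. N2 bears no hydrogen, and neither molecule has a formal charge. The step drawn here, read from left to right, is an uncatalysed transfer of two hydrogens from an alcohol to an imine.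

The alcohol holds the two hydrogens on neighbouring atoms, H5 on O5 and H6 on C6. The imine holds the two neighbouring atoms that receive them, N2 and C7. Each hydrogen has its own pair of atoms. H5 is bonded to O5 on the left and to N2 on the right: O5-H5 breaks and H5-N2 forms. H6 is bonded to C6 on the left and to C7 on the right: H6-C6 breaks and H6-C7 forms. Oxygen is thus paired with nitrogen, and carbon with carbon. Two bonds form and two break, and all four are bonds to hydrogen. Two further bonds remain between the same atoms and change their order: C6-O5 rises to a double bond, and C7-N2 drops to a single bond. The three-membered ring and the unnamed hydrogens on C6 and C7 take part in none of these changes.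

What is new on the right is formaldehyde, `[CH2:6]=[O:5]`, with C6 bearing two hydrogens and a double bond to O5, and the secondary amine `[CH3:7][NH:2]C1CC1`, with N2 bearing the former H5 and with C7 now a methyl group that carries the former H6.

Both barriers count from the separated molecules, at B3LYP-D3(BJ)/def2-SVP, with geometries and harmonic frequencies of that level, as ideal gases at 298.15 K and 1 atm each; in this class two molecules meet at the saddle point. The Gibbs free energy of activation is the electronic barrier plus the changes in zero-point energy and thermal enthalpy, plus the entropy term, which is minus the temperature times the change in entropy. The barrier goes from 20.8 kcal/mol in electronic energy to 30.9 kcal/mol in free energy: by +10.1 kcal/mol. By itself the entropy term is +12.6 kcal/mol: two molecules that moved freely are one unit at the saddle point, and that motion is now vibration. 76 reactions counted for the class: a median correction of +10.6 kcal/mol, four in five between +10.0 kcal/mol and +12.3 kcal/mol; here it lies inside that range. What to try on a further reaction of the class: add 10.6 kcal/mol, allow a margin of 1.7 kcal/mol; at least four cases in five stayed inside that. Here: 20.8 kcal/mol plus 10.6 kcal/mol makes 31.4 kcal/mol, against 30.9 kcal/mol computed: 0.5 kcal/mol apart, inside the margin.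

How often such an estimate holds was counted on some computed cases of the class; for further cases it may hold less often.

B3LYP-D3(BJ)/def2-SVP puts this step's electronic barrier too low: on the same geometries ωB97M-V/def2-TZVP gives 32.1 kcal/mol.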